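Bonds to make and break, as drawn: `C[C:8]1=[C:5](c2ccccn2)[CH2:11][CH:6]=[CH:9][CH2:7]1>>C[c:8]1[c:5](-c2ccccn2)[cH:11][cH:6][cH:9][cH:7]1.[H][H]`. As drawn, from left to right, this step is a loss of dihydrogen from a cyclohexa-1,4-diene to an arene. H11-H7 is the one bond that forms; H11-C11 and C7-H7 are the two that break. The starting molecule has a six-membered carbon ring with two methylene carbons, C11 and C7, opposite each other across it. H11 sits on C11 and H7 on C7. C11 has C5 and C6 as its ring neighbours, and C7 has C8 and C9. C5 bears a pyridine ring, joined through the carbon next to the ring nitrogen, and C8 bears a methyl group. C5-C8 and C9-C6 are the two double bonds of the diene, and C11-C5, C11-C6, C8-C7 and C7-C9 are drawn single. In the first product these six carbons make up a benzene ring, with the methyl group and the pyridine ring on the neighbouring carbons C8 and C5. The second product is dihydrogen, made of H11 and H7. Every structure stays as optimised in the gas phase; a solvent model changes the energy alone; as its zero a barrier has the reactant at its lowest located minimum; the level is B3LYP-D3(BJ)/def2-SVP throughout, and the kind of energy is electronic. This step's barrier is 44.7 kcal/mol in the gas phase and 44.6 kcal/mol in a conductor-like polarizable continuum model of toluene; that makes a shift of -0.1 kcal/mol. In the class as counted, 117 steps, this change of medium moves the barrier by -0.2 kcal/mol in the median; -0.3 kcal/mol to -0.1 kcal/mol covers eight of ten steps; this step, itself counted, lies at the upper edge of that span. Should a further step of the class come up, the estimate of the barrier in the conductor-like model of toluene is the value in the gas phase less 0.2 kcal/mol, in most cases within 0.1 kcal/mol (so far does the span reach from its median); the margin takes up the spread of the shift: how near a continuum model comes to a real solvent is another matter. Taking this step as the case, 44.7 kcal/mol less 0.2 kcal/mol is 44.5 kcal/mol; in the conductor-like model of toluene the calculation finds 44.6 kcal/mol, so that 0.1 kcal/mol lies between the two, inside the margin; the barrier in the gas phase, left as it is, lies just as far from the value computed in the conductor-like model of toluene, 0.1 kcal/mol.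

How often such an estimate holds was counted on some computed cases of the class; for further cases it may hold less often.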